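`[CH2:5]=[N+:6]=[N-:4].CO/[CH:7]=[CH:1]/[N+](=O)[O-]>>CO[C@H:7]1[CH2:5][N:6]=[N:4][C@@H:1]1[N+](=O)[O-]`

Among the atoms that end up in the new ring, is it the methylene carbon of the diazo compound whose charge becomes more positive by the widest margin on the way to the transition state?

As drawn, one molecule is a methylene group joined to a chain of two nitrogen atoms, and the other is an alkene with a methoxy group at one carbon and a nitro group at the other. The new bonds C5-C7 and N4-C1 form, and a ring of five atoms closes.

For the two molecules, where the path begins, the two partners lie side by side in one complex.

Reactant end of the path, transition state, product end: in that order, the labelled atoms' IAO charges, at B3LYP-D3(BJ)/def2-SVP, in e: C5 -0.41, -0.27, -0.20; N6 0.23, 0.15, -0.07; N4 -0.17, -0.05, -0.12; C7 0.13, 0.09, 0.07; C1 -0.22, -0.22, -0.02.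

C5 is the methylene carbon of the diazo compound, bonded to the central nitrogen N6, and on the way to the transition state C5 has become more positive by 0.14 e: the largest such shift among the labelled atoms.

The larger part of the shift in charge on the labelled atoms takes place after the transition state.

Once more in the order reactant end of the path, transition state, product end, the bonds that change have these Wiberg orders (IAO basis, at B3LYP-D3(BJ)/def2-SVP): C5-C7 0.00, 0.46, 0.97; N4-C1 0.00, 0.22, 0.96; C5-N6 1.49, 1.23, 1.00; C7-C1 1.66, 1.35, 0.95; N6-N4 2.33, 2.36, 1.96.

C5-C7 joins the methylene carbon to the alkene carbon that bears the methoxy group, N4-C1 joins the terminal nitrogen to the alkene carbon that bears the nitro group, and of the bonds that form or break, C5-C7, which forms, has come furthest at the transition state, 48% of its change in bond order, and N4-C1, which forms, least, 23%.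

The transition state has a single imaginary frequency of 493i cm-1; of the stretching of the two forming bonds in that mode C5-C7 makes up the largest share, 79%.

The Wiberg orders of an atom's own changing bonds, summed at the reactant end of the path, then at the transition state, then at the product end: C5 (C5-C7 and C5-N6): 1.49, 1.69, 1.97, with a value at the transition state that is neither its lowest nor its highest by as much as 0.10.

For the closing of the ring from the diazo compound and the nitro alkene the calculation gives a barrier in electronic energy above the separated molecules at ωB97M-V/def2-TZVP//B3LYP-D3(BJ)/def2-SVP in the gas phase that comes to 14.4 kcal/mol.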